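`C[C@@H]1[C@H:6]([C:3]#[CH:9])[C@@H:5]1[CH3:10]>>C[C@H]([CH:6]=[C:3]=[CH2:9])[CH:5]=[CH2:10]` is the first reaction, `C/[N:11]=[C:14](C)/[C:7](C)=[CH:13]\O>>C[N:11]1[C@@H:13](O)[C:7](C)=[C:14]1C` the second. Do the barrier of the hydrogen shift that opens a ring of three carbons and the barrier of the closure of an open nitrogen-bearing chain to a ring of four lie close to each other, both in electronic energy and in the free energy at the end of all corrections?

I start with what the drawings alone can vouch for, and I take the hydrocarbon before the other. The reactant `C[C@@H]1[C@H:6]([C:3]#[CH:9])[C@@H:5]1[CH3:10]` is a ring of three carbon atoms, and every one of them carries a hydrogen and one substituent. C6 carries an ethynyl group, made of C3 and the terminal C9, which are joined by a triple bond; C9 holds the alkyne hydrogen. C5 carries a methyl group, C10, and H10 is one of its three hydrogens. The third ring carbon has no label and carries the other methyl group. Count the bonds to hydrogen: six in the two methyl groups, three on the ring, one on C9, ten altogether. Now the changes. C10-H10 breaks, C9-H10 forms, and C5-C6 breaks, which opens the ring. C5-C10 rises to a double bond and C6-C3 rises to a double bond. The triple bond of the ethynyl group is drawn double at the end. H10, C10, C5, C6, C3 and C9 are the reacting atoms, and at the transition state they form a ring of six atoms. The product `C[C@H]([CH:6]=[C:3]=[CH2:9])[CH:5]=[CH2:10]` is an open chain. C9, C3 and C6 make up an allene, with two hydrogens now on C9; C5 and C10 make up a vinyl group; both are attached to the unlabelled carbon, which keeps its methyl group. New at the end are the allene and the vinyl group; gone are the ring of three, the alkyne and one methyl group.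

Now the second reaction. The reactant `C/[N:11]=[C:14](C)/[C:7](C)=[CH:13]\O` is an open chain of four atoms, N11, C14, C7 and C13, with two double bonds: one between N11 and C14, one between C7 and C13. N11, C14 and C7 each carry a methyl group. C13 carries a hydroxyl group and one hydrogen. Count the bonds to hydrogen: nine in the three methyl groups, one on C13, one on oxygen, eleven altogether. One bond is new: C13-N11 forms and ties the two ends of the chain. The other three changes are changes of bond order. C14-N11 drops to a single bond, C7-C13 drops to a single bond, and C14-C7 rises to a double bond. The four reacting atoms form a ring of four atoms at the transition state. The product `C[N:11]1[C@@H:13](O)[C:7](C)=[C:14]1C` is a ring of four, three carbons and one nitrogen, with one double bond inside it between C14 and C7. C13 still carries its hydroxyl group and its hydrogen, and is now bonded to nitrogen and oxygen alike. Every bond to hydrogen drawn at the start is drawn at the end on the same atom.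

Alike, by the drawings: each is a rearrangement within one molecule, each keeps every atom, each moves its multiple bonds round a ring of reacting atoms, and each carries a methyl group that takes no part. Unlike, by the drawings: one opens a ring and the other closes one; one is built of carbon and hydrogen alone and the other holds nitrogen and oxygen; the rings of reacting atoms differ in size; one ends as an allene with a vinyl group, the other as a ring with a hydroxyl group on it. Much differs, then, and I single out nothing on my own account. Read off the lists of changing bonds, in the first reaction a hydrogen is among the atoms whose bonds form or break, in the second reaction none is; both start from one molecule and end as one.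

Each barrier is counted from the minimum at the reactant end of the path; all stand at ωB97M-V/def2-TZVP on geometries from B3LYP-D3(BJ)/def2-SVP in the gas phase. A frequency calculation at B3LYP-D3(BJ)/def2-SVP gives the zero-point and thermal terms; the temperature is 298.15 K. For the first reaction, in kcal/mol: 42.2 in electronic energy, 38.5 with zero-point energy, 37.9 as an enthalpy, 39.5 as a free energy (harmonic, 1 atm), 39.5 as a free energy (low modes after Grimme, 1 M). The second reaction's barrier in kcal/mol: electronic energy 41.4; with zero-point energy 39.9; enthalpy 39.5; free energy (harmonic, 1 atm) 40.9; free energy (low modes after Grimme, 1 M) 40.3. A move of the standard state from 1 atm to 1 M changes neither free-energy barrier: one species goes in and one saddle point comes out in each reaction. The low modes' treatment after Grimme moves the first reaction's barrier by about -0.1 and the second's by about -0.6 kcal/mol in the last step, apart from the standard state.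

One molecule passes a hydrogen between two carbons, the other joins nitrogen to carbon; in the calculation adding zero-point energy moves the first reaction's barrier by -3.7 and the second reaction's by -1.5 kcal/mol: the first reaction's step is the lower by 2.2 kcal/mol. The bond to watch is C10-H10, which breaks: above 2,500 cm-1 the first reaction has ten modes in the reactant and nine at the saddle point, the second eleven and eleven; in both the first count equals the number of bonds to hydrogen atoms. Next comes what the stiff stretches to hydrogen weigh beside everything else: of the two zero-point steps the modes above 2,500 cm-1 give -4.5 in the first reaction and -0.6 kcal/mol in the second, 3.9 kcal/mol apart, the lower in the first reaction; all other modes together give +0.8 in the first and -0.9 kcal/mol in the second. As in 79 of 100 pairs of this kind, the reaction with a hydrogen among the atoms whose bonds form or break has the lower zero-point step. In the first reaction the bond to hydrogen that is being broken has lost its stiff stretch at the saddle point: that motion has become the way over the barrier; half a quantum of a stretch near 3,000 cm-1, some 4 kcal/mol, is no longer there to be paid. Placed among its own kind, the shifts of a hydrogen from one carbon to another, the first reaction's zero-point step, -3.7 kcal/mol, lies between the first and the last tenth of the 830 reactions from one molecule, where a hydrogen goes from carbon to carbon: median -3.7, first and last tenth -5.2 and -2.7 kcal/mol. For the chain whose two ends join, among the 2,894 reactions from one molecule with no hydrogen among the atoms whose bonds form or break, whose changing bonds close a ring of four, the zero-point step has a median of -1.9 and its first and last tenth at -3.3 and -0.8 kcal/mol: the second reaction's, -1.5 kcal/mol, lies between these two tenths. Back to the opening question on the hydrogen shift and the ring closure: in electronic energy and in free energy (low modes after Grimme, 1 M) alike the two barriers lie within 1.0 kcal/mol of each other.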